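`CC(=O)/[CH:1]=[N+:8](/C)[O-:6].CO/[CH:9]=[CH:7]/C`

Two bonds have to be made in this step, C1-C9 and O6-C7, as the drawn reaction shows: `CC(=O)/[CH:1]=[N+:8](/C)[O-:6].CO/[CH:9]=[CH:7]/C>>CO[C@H:9]1[C@H:1](C(C)=O)[N:8](C)[O:6][C@@H:7]1C`. C1 carries the carbonyl group, and N8 carries a methyl group and O6, with a formal positive charge on N8 and a formal negative charge on O6. C9 carries the methoxy group, and C7 carries a methyl group. On the way to the drawn product, C1-N8 drops to a single bond, and C9-C7 drops to a single bond. The atoms C1, N8, O6, C7 and C9 then make up a five-membered ring.

The step drawn here, read from left to right, is a 1,3-dipolar cycloaddition of a nitrone to an alkene.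

The saddle point between these two ends and the minima on both sides were optimised at B3LYP-D3(BJ)/def2-SVP, the geometry's own level. At the saddle point the reacting atoms form a ring of five atoms, in the exo arrangement, with the carbonyl group on C1 s-trans. Every other level named below is a single point on those geometries. Two questions are open. How high does the barrier come out at each level on this set of structures? And by how much does each single-point level differ from the level of the optimisation?

The setting, unless another is named: electronic energy, B3LYP-D3(BJ)/def2-SVP, the gas phase, with a barrier measured from the separated molecules. For the saddle point of this step, the optimisation level yields a barrier of 10.4 kcal/mol at B3LYP-D3(BJ)/def2-SVP in the gas phase, in electronic energy, above the separated molecules. The first single-point level returns a barrier of 20.4 kcal/mol at B3LYP/def2-SVP//B3LYP-D3(BJ)/def2-SVP in the gas phase, in electronic energy, above the separated molecules. The second single-point level gives a barrier of 16.9 kcal/mol at M06-2X/def2-TZVP//B3LYP-D3(BJ)/def2-SVP in the gas phase, in electronic energy, above the separated molecules.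

The two ends of the step can be taken in the same order of levels. For the closing of the ring, the optimisation level yields a reaction energy of -26.6 kcal/mol at B3LYP-D3(BJ)/def2-SVP in the gas phase, in electronic energy, between the separate, relaxed molecules of the two sides. The first single-point level returns a reaction energy of -18.5 kcal/mol at B3LYP/def2-SVP//B3LYP-D3(BJ)/def2-SVP in the gas phase, in electronic energy, between the separate, relaxed molecules of the two sides. The second single-point level gives a reaction energy of -30.6 kcal/mol at M06-2X/def2-TZVP//B3LYP-D3(BJ)/def2-SVP in the gas phase, in electronic energy, between the separate, relaxed molecules of the two sides.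

Now the differences for the barrier, each taken against the level of the optimisation and in the same order. For the first single-point level, going from B3LYP-D3(BJ)/def2-SVP to B3LYP/def2-SVP//B3LYP-D3(BJ)/def2-SVP, in electronic energy in the gas phase, raises the barrier, counted from the separated molecules, by 10.0 kcal/mol. For the second single-point level, going from B3LYP-D3(BJ)/def2-SVP to M06-2X/def2-TZVP//B3LYP-D3(BJ)/def2-SVP, in electronic energy in the gas phase, raises the barrier, counted from the separated molecules, by 6.5 kcal/mol. Endo and exo go by the alkene's methyl group here, and not by its ether group.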